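Look at the board with me: `c1(ccc2c(n1)ccc(Oc1ccc(C(C)C)cc1)c2)/[CH:9]=[CH:1]/C(=O)NO.[CH:5]1C[CH:4]=[CH:6][CH:2]=1>>C(NO)([C@@H:1]1[C@@H:5]2C[C@H:4]([C@H:9]1c1nc3ccc(Oc4ccc(cc4)C(C)C)cc3cc1)[CH:6]=[CH:2]2)=O`. The forecaster thought that both new bonds should develop in a single transition state. The forecaster was shown the structures, the changing bonds, the method and the questions, and no number. It reasoned that the ring would lock the diene in its reactive shape, and it expected distortion to cost little. The reaction is a Diels-Alder reaction.

So how high should the barrier be? The forecaster judged the hydroxamic acid carbonyl on C1 and the quinoline ring on C9 to be moderate acceptors. It reasoned that donation from nitrogen would weaken the carbonyl as an acceptor. It expected that group to lower the acceptor orbital of the alkene all the same. The forecaster thought that the azine ring should add to this effect. It expected the extra substituent and the loss of conjugation between ring and double bond to push the barrier above that of a simple acrylate. It expected contact between the large ring and the diene to pull the barrier back down.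

And how should the two new bonds compare at the transition state? The forecaster reasoned that the two acceptors should pull in opposite directions. It thought that attack at C1 should best accommodate charge flowing from the diene into the alkene. It reasoned that such attack would place negative charge at C9, and it expected that charge to spread through the ring onto the quinoline nitrogen. The forecaster thought that the weakened carbonyl should offer less drive for attack at C9. It expected the flat ring on C9 to hinder approach a little. It therefore expected C1-C5 to be somewhat shorter than C9-C4.

Now to the calculation. A neural network potential named OrbMol v2 supplied both geometries and energies. The potential aims to copy ωB97M-V/def2-TZVPD. A small network trained on like steps at the potential's target DFT level corrected both geometries and energies. Barriers count from the separate molecules, as gas-phase electronic energy.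

How high is the climb? The computation yields a barrier of 12.2 kcal/mol. The blind forecast of 15.0 kcal/mol for the barrier lay 2.8 kcal/mol too high. What of the whole step? The step has a reaction energy that comes to -28.2 kcal/mol between the separated, relaxed molecules of both sides. A single initial conformer underlies the barrier.

Now turn to the bonds, and take one definition with you: GFN2-xTB supplied both the charges and the Wiberg bond orders. Read the drawing again. C9-C4 and C1-C5 form. C9-C1, C4-C6 and C2-C5 each drop to a single bond, and C6-C2 turns into a double bond. How far has each one come at the transition state? You read C9-C4 with a bond order of 0.31 at the saddle and C1-C5 with a bond order of 0.31. The alkene bond shows C9-C1 with a bond order of 1.43. The diene ring has C4-C6 with a bond order of 1.46, C6-C2 with a bond order of 1.40 and C2-C5 with a bond order of 1.46.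

What lengths go with those orders? The computed structure shows a C9-C4 length of 2.20 Å at the transition state. The guess of 2.27 Å for C9-C4 was 0.07 Å too long. For the other forming bond you find a C1-C5 separation of 2.21 Å in the transition structure. The forecast of 2.19 Å for C1-C5 turned out 0.02 Å too short. The carbonyl group on the alkene lies away from the diene (exo), and the other approach is not told here.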